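Notes on one step, written for later. The forecaster could see the structures, the bonds that change, the level, the medium and the question asked, and it could see no number of the calculation: no energy, no length, no bond order.

Start where it started, with the drawing: `C[c:8]1[n:3][n:4][n:7](-c2cccc(-c3ccc(Br)cc3)c2)[n:6]1>>C[C:8]#[N+:6][N-:7]c1cccc(-c2ccc(Br)cc2)c1.[N:3]#[N:4]`. The step drawn here, read from left to right, is a loss of dinitrogen from a 2,5-disubstituted tetrazole to a nitrile imine.

Reading the left side first: the ring has five atoms, in the order C8, N3, N4, N7, N6 and back to C8. C8 carries a methyl group. N7 carries a phenyl ring, and that ring bears a bromophenyl ring at a meta position. Two bonds break, C8-N3 and N7-N4. N3 and N4 leave as dinitrogen, drawn with a triple bond between them. C8, N6 and N7 stay joined as an open chain, and the right side draws a triple bond between C8 and N6, a positive charge on N6 and a negative charge on N7. The methyl group stays on C8 and the aryl group stays on N7.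

What should this cost, and what should the top of the climb look like? The forecaster reasoned that both ring bonds would have to stretch in a single transition state. It reasoned that the electronic cost would be large, with the stable ring given up for a high-energy dipole. The forecaster expected the methyl group on C8 to help the emerging carbon only weakly. The aryl group on N7 should spread developing negative charge by conjugation and lower the barrier somewhat. The forecaster thought the meta link and the remote bromine would keep that gain small. It expected the release of dinitrogen to help the free energy only a little, because the fragments would still be bound at the transition state. The forecaster inferred a single figure for the barrier from these terms.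

Then the geometry. The forecaster reasoned that a step this costly should have a late transition state resembling the products, with both bonds stretched well. It expected C8-N3 to give way more easily than N7-N4, and it guessed a somewhat shorter N7-N4 at the top.

Now the climb. What follows is free energy (low modes after Grimme, 1 atm) at ωB97M-V/def2-TZVP on geometries from B3LYP-D3(BJ)/def2-SVP in the gas phase wherever nothing else is named, with each barrier counted from the reactant at its lowest located minimum. For the step as drawn the calculation gives a barrier of 42.3 kcal/mol in free energy (low modes after Grimme, 1 atm) above the reactant at its lowest located minimum at ωB97M-V/def2-TZVP//B3LYP-D3(BJ)/def2-SVP in the gas phase. The blind forecast of 37.0 kcal/mol for the barrier in free energy (low modes after Grimme, 1 atm) above the reactant at its lowest located minimum at ωB97M-V/def2-TZVP//B3LYP-D3(BJ)/def2-SVP in the gas phase lies 5.3 kcal/mol under the calculated value. On the product side, the computed figure is a reaction energy of 5.8 kcal/mol in free energy (low modes after Grimme, 1 atm) between the separate, relaxed molecules of the two sides at ωB97M-V/def2-TZVP//B3LYP-D3(BJ)/def2-SVP in the gas phase.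

Next the lengths, one ring bond at a time. The computed path holds C8-N3 at 1.36 Å at the reactant end of the path and C8-N3 at 1.78 Å at the transition state. The forecast of 2.02 Å for C8-N3 is 0.24 Å longer than the calculated value. The other breaking bond comes next, and the optimised structures have N7-N4 at 1.33 Å at the reactant end of the path and N7-N4 at 2.19 Å at the transition state. The forecast of 1.88 Å for N7-N4 is 0.31 Å shorter than the calculated value.

Now the bonding at the top of the climb. Charges are IAO charges and bond orders are Wiberg bond orders in the IAO basis, at B3LYP-D3(BJ)/def2-SVP. The path has a single stage. The bond order of C8-N3 at the transition state, 0.54, is larger than that of N7-N4, 0.31. The two bonds drawn triple on the right side stand with C8-N6 with a bond order of 1.90 at the transition state and N4-N3 with a bond order of 2.52.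

A look at the leaving pair of atoms. In the calculation they start with N3 with a charge of -0.21 e at the reactant end of the path and N4 with a charge of -0.10 e. The saddle point gives them N3 with a charge of -0.05 e at the transition state and N4 with a charge of -0.04 e.

Last question: how much of the way has been covered at the top? C8-N3 has covered 60% of the way to its product bond order, and N7-N4 has covered 76% of the way to its product bond order. Along the path C8-N3 lags behind N7-N4. On average the two breaking bonds stand at 68% of their change in bond order at the transition state. The blind forecast that the transition state would be late holds: this is a late transition state.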